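Which groups sit on and next to the reacting atoms? The reaction as drawn is `COc1ccc([C:1](=[CH2:9])[CH2:8][O:4][C:7](C)=[S:2])cc1>>COc1ccc([C:1]([CH2:9][S:2][C:7](C)=[O:4])=[CH2:8])cc1`.

As drawn, from left to right, this step is a concerted [3,3] rearrangement of an O-allylic thiono compound to the S-allylic thiolo compound.

What does the reactant carry at these atoms? C1 bears a phenyl ring with a methoxy group para to C1, a terminal methylene C9 through a double bond, and the methylene C8 through a single bond. C8 carries O4, and O4 is bonded to C7. C7 bears a methyl group and a double bond to the sulfur S2. C8 and C9 each carry two hydrogens.

Which bonds are made and which are lost? S2-C9 forms and O4-C8 breaks. At the saddle point the reacting atoms S2, C7, O4, C8, C1 and C9 form a ring of six atoms, a chair.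

What is new in the product? C8-C1 rises to a double bond and C1-C9 drops to a single bond, so C8 is now the terminal methylene on C1 and C9 is a methylene bonded to sulfur. C7-O4 rises to a double bond and S2-C7 drops to a single bond, so C7 now bears a carbonyl oxygen, its methyl group and the sulfur S2.

Counted from the reactant at its lowest located minimum: electronic energies, gas phase, geometries from B3LYP-D3(BJ)/def2-SVP throughout. This step's barrier is 31.5 kcal/mol at B3LYP/def2-SVP and 29.2 kcal/mol at B3LYP-D3(BJ)/def2-SVP: it moves by -2.3 kcal/mol. That move has a median of -2.2 kcal/mol in its class (201 steps computed alike) and runs from -3.5 kcal/mol to -1.0 kcal/mol in eight of ten: this step lies inside that span. In eight of ten or more of these steps the class's median, added to the barrier at B3LYP/def2-SVP, gave the barrier at B3LYP-D3(BJ)/def2-SVP to within 1.3 kcal/mol: on a next step of the class computed alike allow for that much. This step's own two misses: 2.3 kcal/mol with nothing added, 0.1 kcal/mol with the median added (29.3 kcal/mol against 29.2 kcal/mol); the second is within the allowance. None of the 201 steps counted is this step.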